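Start at the reactant end of the path, with the two reactants as drawn and every atom that takes part carrying its label: `CCOC(=O)[C:8]#[N+:7][O-:9].[CH:2]#[CH:3]>>CCOC(=O)[c:8]1[n:7][o:9][cH:3][cH:2]1`.

As drawn, from left to right, this step is a 1,3-dipolar cycloaddition of a nitrile oxide to an alkyne.

Read the left side as you would read any reagent bottle. One reactant is `CCOC(=O)[C:8]#[N+:7][O-:9]`. Its ethyl ester group is attached to C8, C8 is triple-bonded to N7, and N7 carries the positive charge and is bonded to O9, which carries the negative charge. The other reactant is the plain alkyne `[CH:2]#[CH:3]`: two carbons, C2 and C3, each with one hydrogen, joined by a triple bond.

The right side is `CCOC(=O)[c:8]1[cH:2][cH:3][o:9][n:7]1`, a ring of five atoms: C8, N7, O9, C3 and C2 in that order, with C2 closing back onto C8. The ester group is still attached to C8, and the drawing no longer shows charges on N7 and O9. So two bonds form: C8-C2 ties one alkyne carbon to the carbon that holds the ester, and O9-C3 ties the other alkyne carbon to the oxygen. C8-N7 and C2-C3 are drawn triple on the left and stand as ring bonds on the right. The drawing alone leaves open how high the climb is, where its top lies on the way, and whether the two new bonds grow in at once.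

One note on the numbers: what follows is electronic energy at B3LYP-D3(BJ)/def2-SVP in the gas phase, with each barrier counted from the complex of the two partners, wherever nothing else is named. Bond orders are Wiberg bond orders in the IAO basis.

Take the two pairs that have to meet, C8 with C2 and O9 with C3: once 3% of the stretch of the path in which the bonds change lies behind, the electronic energy at B3LYP-D3(BJ)/def2-SVP in the gas phase has come to 7.9 kcal/mol above the complex of the two partners; C8-C2 measures 2.45 Å (bond order 0.09), O9-C3 measures 2.63 Å (0.06).

Where on the way does the transition state lie? The transition state is reached at 21% of the stretch of the path in which the bonds change.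

How high is that point? In the calculation the climb comes out as an 11.2 kcal/mol barrier in electronic energy above the complex of the two partners at B3LYP-D3(BJ)/def2-SVP in the gas phase. Right beside it stands a 14.4 kcal/mol barrier in electronic energy above the complex of the two partners at ωB97M-V/def2-TZVP//B3LYP-D3(BJ)/def2-SVP in the gas phase.

How far have the two forming bonds got at that point? The two forming bonds have made 18% of their change in bond order at the transition state, on average: by that measure (under 40% early, over 60% late) it is early; where it lies on the way, in per cent of the stretch, is another measure.

Do C8-C2 and O9-C3 change together, or one after the other? Along the path C8-C2 changes before O9-C3. Put on the same scale, C8-C2 is half changed at 41% of the stretch of the path in which the bonds change, and O9-C3 is half changed at 56% of that stretch.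

The path runs in one stage.

Look again at C8 with C2 and at O9 with C3: once 99% of the stretch of the path in which the bonds change lies behind, the electronic energy at B3LYP-D3(BJ)/def2-SVP in the gas phase has come to 74.8 kcal/mol below the complex of the two partners; C8-C2 measures 1.46 Å (bond order 1.19), O9-C3 measures 1.47 Å (1.06).

At 99% of that stretch the path is not yet at its end: the energy there lies 5.4 kcal/mol above the minimum at the product end of the path. The calculation finds a reaction energy that comes to -80.2 kcal/mol in electronic energy between the minima at the two ends of the path at B3LYP-D3(BJ)/def2-SVP in the gas phase.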